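Bonds to make, reading off `Fc1cccc([C:2]#[N+:1][O-:3])c1.C/[CH:8]=[CH:9]/C=O>>C[C@@H:8]1[C:2](c2cccc(F)c2)=[N:1][O:3][C@H:9]1C=O`: C2-C8 and O3-C9 form. No bond breaks outright and no atom leaves, so every atom on the left is still there on the right. C2-N1 is drawn triple on the left and double on the right. C8-C9 drops to a single bond. O3-N1 is drawn single on both sides, though the formal charges change there: N1 carries a plus and O3 a minus in the nitrile oxide `[O-][N+]#Cc1cccc(F)c1`, and the product has neither.

Who meets whom: the three-atom chain of the nitrile oxide runs C2, N1, O3, and its two ends are C2 and O3. The aldehyde `C/[CH:8]=[CH:9]/C=O` offers its alkene, with C8 carrying the methyl group and C9 carrying the aldehyde group. End to end, C2 meets C8 and O3 meets C9. The aldehyde group ends up on the ring carbon bonded to O3, and the methyl group ends up on the ring carbon bonded to C2.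

The product `C[C@@H:8]1[C:2](c2cccc(F)c2)=[N:1][O:3][C@H:9]1C=O` is a five-membered ring running C2, N1, O3, C9, C8 and back to C2. C2 keeps the meta-fluorophenyl ring and holds the one double bond of the new ring, the one to N1. C8 and C9 each keep their hydrogen and are drawn as stereocentres. The carbon-oxygen double bond of the aldehyde group and the fluorine-bearing ring are drawn the same on both sides, with no bond change in either. At the saddle point the reacting atoms form a ring of five atoms, and the aldehyde's carbonyl group is s-cis to the reacting C8-C9 double bond.

Energies are electronic, at B3LYP-D3(BJ)/def2-SVP; the barrier is counted from the complex of the two partners; each number in a solvent rests on single points at the gas-phase geometries and is set against the gas phase; 0.5 kcal/mol or less counts as about the same. The calculation gives this step a barrier of 16.1 kcal/mol in the gas phase. For acetonitrile, the conductor-like model lowers the barrier by 0.9 kcal/mol; SMD lowers it by 0.8 kcal/mol. For toluene, the conductor-like model lowers the barrier by 0.5 kcal/mol; SMD leaves it unchanged to the tenth of a kcal/mol: both count as about the same as in the gas phase. Acetonitrile and toluene leave the barrier about where the other does, 0.4 kcal/mol apart, both in the conductor-like model. Charges are IAO charges. The labelled atoms are C2, N1 and O3 of the nitrile oxide chain and C8 and C9 of the alkene; at them C2-C8 and O3-C9 form, C8-C9 drops to a single bond, C2-N1 is drawn triple on the left and double on the right, and O3-N1 is drawn single on both sides. Signs aside, the labelled atoms bear 0.12 e less charge at the transition state than at the reactant end of the path. Take 100 steps computed alike whose labelled atoms bear over 0.10 e less charge, signs aside, at the transition state: acetonitrile in the conductor-like model lowers the barrier in 31 of them, leaves it about the same in 36 and raises it in 33; this step is among the 31 with the lower barrier; in SMD acetonitrile lowers this step's barrier.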